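Student: Which atoms of this molecule change their bonds from one side of the step to the other?

Tutor: Start with the groups at the reacting atoms, as the drawing has them: `CO[C:4](=[O:6])[CH-:1][N+:7]#[C:5]c1cccc(Cl)c1>>CO[c:4]1[o:6][c:5](-c2cccc(Cl)c2)[n:7][cH:1]1`. As drawn, from left to right, this step is a ring closure of a C-acyl nitrile ylide to an oxazole. On the left stands one open-chain molecule with two formal charges. C1 carries a single hydrogen and the negative charge, and it is bonded to N7, which carries the positive charge. N7 is joined by a triple bond to C5, and C5 bears a meta-chlorophenyl group. C1 is also bonded to C4, the carbonyl carbon of an ester group: C4 holds a methoxy group and is doubly bonded to O6. On the right stands one neutral molecule. Its oxazole ring has five atoms: O6, C5, N7, C1 and C4. The new bond is C5-O6, and it closes the ring. No bond is lost. C4-O6 drops to a single bond, and C1-C4 rises to a double bond. C5-N7, triple on the left, is a double bond on the right. The methoxy group now stands on a ring carbon next to O6, and the meta-chlorophenyl group on the ring carbon between O6 and N7.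

The energies are electronic, in the gas phase; each reaction energy is taken between the reactant and the product, each at its lowest located minimum; the geometries come from B3LYP-D3(BJ)/def2-SVP and stay the same at both levels. From B3LYP-D3(BJ)/def2-SVP to ωB97M-V/def2-TZVP this step's reaction energy goes from -24.5 kcal/mol to -31.7 kcal/mol; the shift is -7.2 kcal/mol. For this class (54 counted steps), the shift has a median of -7.9 kcal/mol, eight of ten from -8.7 kcal/mol to -6.6 kcal/mol; this step, one of those counted, lies inside that span. As to a further step of the class, the reaction energy at ωB97M-V/def2-TZVP is estimated as the one at B3LYP-D3(BJ)/def2-SVP less 7.9 kcal/mol, give or take 1.3 kcal/mol, that span's farthest reach from its median; such a margin covers the move from one level to the other and says nothing of the error left at the second. Worked on this step, -24.5 kcal/mol less 7.9 kcal/mol makes -32.4 kcal/mol; the value computed at ωB97M-V/def2-TZVP is -31.7 kcal/mol, a gap of 0.7 kcal/mol, inside the margin; without the median shift the two values lie 7.2 kcal/mol apart.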